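The bonds to be made and broken are read from the labels on the two sides of `CC(=O)[N-:2]/[N+:9](C)=[N:1]/C.C1[CH:5]=[CH:8]1>>CC(=O)[N:2]1[N:9](C)[N:1](C)[C@@H:5]2C[C@H:8]12`. The step drawn here, read from left to right, is a 1,3-dipolar cycloaddition of an azimine to an alkene. On the left stand two molecules. The first, `CC(=O)[N-:2]/[N+:9](C)=[N:1]/C`, is an open chain of three nitrogen atoms with N9 in the middle. N2 carries the formal negative charge and an acetyl group, N9 carries the formal positive charge and a methyl group, and N1, joined to N9 by a double bond, carries a methyl group. The second, `C1[CH:5]=[CH:8]1`, is cyclopropene, a three-membered ring of carbon atoms. Its double bond runs between C5 and C8, each of which bears one hydrogen, and a methylene group bridges the two. On the right stands one molecule, `CC(=O)[N:2]1[N:9](C)[N:1](C)[C@@H:5]2C[C@H:8]12`. N1-C5 and N2-C8 are the new bonds. N1-N9 drops to a single bond, and C5-C8 drops to a single bond. The drawing shows no bond lost outright. A five-membered ring of three nitrogen atoms and two carbon atoms shares one edge with a three-membered carbon ring. Each nitrogen atom on the right has three single bonds and no formal charge. C5 and C8 are drawn as stereocentres. The two levels differ in how the energy is computed, not in the structures: the geometries are those of B3LYP-D3(BJ)/def2-SVP; all energies are electronic energies in the gas phase; by reaction energy is meant the difference between the separate, relaxed molecules of the two sides. For this step the calculation gives a reaction energy of -61.9 kcal/mol at B3LYP/def2-SVP and of -69.7 kcal/mol at B3LYP-D3(BJ)/def2-SVP; that is a shift of -7.8 kcal/mol. Among the 232 steps counted for this class, the median shift is -9.4 kcal/mol, with eight of ten between -10.9 kcal/mol and -7.8 kcal/mol; this step, one of those counted, lies at the upper end of that span. On a further step of the class, take 9.4 kcal/mol off its reaction energy at B3LYP/def2-SVP to estimate the one at B3LYP-D3(BJ)/def2-SVP, usually to within 1.6 kcal/mol (how far that span reaches from its median); the margin tells how well the one level can stand in for the other in this class, not how accurate either is. This step by the rule: -61.9 kcal/mol less 9.4 kcal/mol comes to -71.3 kcal/mol; the value computed at B3LYP-D3(BJ)/def2-SVP is -69.7 kcal/mol; the difference, 1.6 kcal/mol, is inside the margin.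

How often such an estimate holds was counted on some computed cases of the class; for further cases it may hold less often.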